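Notes to self on the amidine shift. The forecaster could see the two drawn structures, the list of bonds that change, and the level and medium of the calculation. It saw no energy, no length and no bond order. So everything it said had to come out of the drawings alone.

The drawings first. The whole step is `C/N=[C:3](\N)[C:1](N)(N)[C-:4]=[NH2+:2]>>C/N=[C:3](\N)[C:4]([NH2:2])=[C:1](N)N`. In the reactant C1 carries two amino groups, the amidine carbon C3, and the formally negative carbon C4. C4 is double-bonded to the formally positive nitrogen N2. In the product the formal charges are gone. C3-C1 breaks and C3-C4 forms, so the amidine group moves from one carbon to its neighbour. C4-C1 rises to a double bond and C4-N2 drops to a single bond. C1, C3 and C4 are the three reacting atoms that make up the ring at the transition state.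

Now the forecast. The forecaster reasoned that the charge pair at C4 and N2 is a polar way of drawing an amino-substituted singlet carbene. It reasoned that the step is then a shift of a neighbouring group onto the carbene carbon. The amino group at C4 was thought to stabilise the carbene, so the forecaster expected the shift to cost something. The forecaster judged the amidine carbon to be a mobile migrating group, because its own pi system could bridge the edge between C1 and C4. It expected the two amino groups on C1 to help C3 leave. On the barrier the forecaster concluded that these effects should leave a value below that of a plain alkyl shift and above that of an unstabilised carbene. The forecaster assumed that the neutral, conjugated product would make the step strongly exothermic. From that it inferred that the saddle point should come before the migrating group is halfway across. C3 was expected to stay closer to C1 than to C4.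

Then the calculation, geometry first. The saddle point shows 1.89 Å for C3-C4 and 1.88 Å for C3-C1 at the transition state. For reference, the calculation gives a C3-C1 distance of 1.55 Å at the reactant end of the path, and it gives a C3-C4 distance of 1.47 Å at the product end of the path. On the electronic side, bond orders are Wiberg bond orders in the IAO basis and charges are IAO charges, at B3LYP-D3(BJ)/def2-SVP. The migrating carbon is held by C3-C4 with a bond order of 0.45 at the transition state and C3-C1 with a bond order of 0.46. As a measure of progress, the two forming and breaking bonds have made 45% of their change in bond order on average. The edge of the ring has C4-C1 with a bond order of 1.16, and outside the ring lies C4-N2 with a bond order of 1.35.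

For the energies, what follows is electronic energy at ωB97M-V/def2-TZVP on geometries from B3LYP-D3(BJ)/def2-SVP in the gas phase wherever nothing else is named, with each barrier counted from the minimum at the reactant end of the path. The calculation gives a reaction energy of -32.6 kcal/mol in electronic energy between the minima at the two ends of the path at ωB97M-V/def2-TZVP//B3LYP-D3(BJ)/def2-SVP in the gas phase. For the climb, the same saddle point gives a barrier in electronic energy above the minimum at the reactant end of the path in the gas phase of 27.1 kcal/mol at B3LYP-D3(BJ)/def2-SVP, 27.1 kcal/mol at M06-2X/def2-TZVP and 29.3 kcal/mol at ωB97M-V/def2-TZVP.

The verdicts, item by item. On the new bond: the blind forecast of 2.05 Å for C3-C4 at the transition state came out 0.16 Å too long. On the old bond: the forecast of 1.85 Å for C3-C1 came out 0.03 Å too short, which counts as a hit. On the place of the saddle point along the path: the blind forecast that the transition state would be early does not hold: the saddle point is central. On the barrier: the blind forecast of 14.0 kcal/mol for the barrier in electronic energy above the minimum at the reactant end of the path at ωB97M-V/def2-TZVP//B3LYP-D3(BJ)/def2-SVP in the gas phase came out 15.3 kcal/mol too low.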